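Look at the molecule I have drawn for you: `C/C(=C/C=O)NO`, and with the labels that we shall use, `O=[CH:2]/[CH:7]=[C:5](\[NH:4]O)[CH3:3]`. Read it from the left. C2 is the aldehyde carbon, and it is bonded to C7. C7 is double-bonded to C5. C5 carries two other groups: the methyl carbon C3, and the nitrogen N4, which bears a hydroxyl group and one hydrogen. What does the opening step change in this skeleton? In step 1 N4-C2 forms and C2-C7 and N4-C5 break.

Now read the product side: `[CH:7]#[C:5][CH3:3]` and `O=[CH:2][NH:4]O`. You have two molecules where there was one. In the hydrocarbon, C5 and C7 are drawn with a triple bond; C5 keeps its methyl group and C7 its hydrogen. In the other molecule the formyl carbon C2 sits on N4, where in the reactant it sat on C7. The nitrogen has its hydroxyl group and its hydrogen on both sides of the step.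

Which atoms take part at the saddle point? C2, C7, C5 and N4: the reacting atoms form a ring of four atoms. How far apart are they there? The optimised structure has N4-C2 at 1.54 Å and C2-C7 at 1.76 Å and N4-C5 at 2.13 Å at the saddle point of step 1. A word on terms before we ask about the bonds themselves: by bond order is meant the Wiberg bond order in the IAO basis, by charge the IAO charge, at B3LYP-D3(BJ)/def2-SVP on the data set's geometries. On that measure three sides of the ring appear as N4-C2 with a bond order of 0.84 at the saddle point of step 1, C2-C7 with a bond order of 0.59 and N4-C5 with a bond order of 0.27. The fourth side of the ring comes out as C5-C7 with a bond order of 2.21.

How high is this saddle point? You need the conventions before you hear an energy.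

What is given here are electronic energies, without zero-point or thermal corrections, at B3LYP-D3/TZVP in the gas phase, and a barrier counts from the side before its step, each molecule optimised on its own. The energies are the RGD1 data set's own, at B3LYP-D3/TZVP; the set tied each saddle point to its reaction by a trained classifier and reports no path followed from any of them at a DFT level; bond orders and charges are ours, at B3LYP-D3(BJ)/def2-SVP on its geometries.

With that said, the calculation finds a barrier of 81.6 kcal/mol for step 1. The two product molecules come with a reaction energy of 38.1 kcal/mol for step 1.

Now we lay the next entry against this one, and the labels need a remark.

Labels run through the whole chain; which of several like atoms carries a label into the next step is our convention and no finding.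

The second step has the two molecules as its reactants: `[CH3:3][C:5]#[CH:7]` and `O=[CH:2][NH:4]O`. What do you see in them? H3 is one of the methyl hydrogens on C3. C7 is the terminal carbon of the alkyne. C2 is the formyl carbon, bonded to N4. Here is what changes: in step 2 C7-C2 and H3-N4 form and N4-C2 and C3-H3 break.

Read the product side as drawn: `C=C=CC=O` and `NO`, with labels `O=[CH:2][CH:7]=[C:5]=[CH2:3]` and `O[NH2:4]`. In the carbon product the formyl carbon C2 is bonded to C7. C7, C5 and C3 are drawn with two double bonds that share C5, and C3 is now a methylene end. The small molecule is N4 with its hydroxyl group and two hydrogens, one of them the former H3.

Which atoms make the ring at this saddle point? Name them round the circle: C2, C7, C5, C3, H3 and N4. The reacting atoms form a ring of six atoms. The distances in it are C7-C2 at 1.95 Å and H3-N4 at 1.33 Å and N4-C2 at 1.52 Å and C3-H3 at 1.41 Å at the saddle point of step 2. How is H3 shared between its two neighbours? You find C3-H3 with a bond order of 0.41 and H3-N4 with a bond order of 0.45. And the formyl carbon between its two? There you find C7-C2 with a bond order of 0.46 and N4-C2 with a bond order of 0.89. The three-carbon unit has C3-C5 with a bond order of 1.40 and C5-C7 with a bond order of 2.32.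

And the energy? The computed structures come with a barrier of 44.6 kcal/mol for step 2. Between the two sides there is a reaction energy of 5.0 kcal/mol for step 2, and in the other direction a reverse barrier of 39.6 kcal/mol for step 2.

The last side is reached, and you may want the balance of the bonds.

From the first structure to the last, by the labels: H3-N4 is there at the end and was not at the start; N4-C5 and C3-H3 were there at the start and are not at the end; N4-C2 forms and breaks again on the way; C2-C7 breaks and forms again on the way.

Now the profile as a whole, with one caution ahead of it.

This chain is our joining of separate entries of the data set: one entry's product side is the next entry's reactant side, and its energies in the two entries agree within 0.05 kcal/mol. Whether a molecule would take this road is not something that the numbers say.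

For the middle side you have the products of step 1 lying 38.1 kcal/mol above the starting molecule. The largest barrier is step 1's, 81.6 kcal/mol; the largest rise, 82.7 kcal/mol, runs from the starting molecule to step 2's saddle point: judged by electronic energy, no step of this chain is called the slowest. On the top of the profile: no point of this chain lies higher than the saddle point of step 2, 82.7 kcal/mol above the starting molecule. On the rise: the largest rise of this chain, 82.7 kcal/mol, runs from the starting molecule to the saddle point of step 2. On the last side: this chain ends 43.1 kcal/mol above the starting molecule. And what of the two molecules in the middle? From the products of step 1 it is 43.5 kcal/mol back over step 1's saddle point and 44.6 kcal/mol on over step 2's: the way back is the lower one. Finally, in full: the saddle point of step 2 lies 82.7 kcal/mol above the starting molecule: the products of step 1 lie 38.1 kcal/mol above the starting molecule, and step 2's barrier of 44.6 kcal/mol comes on top of that.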